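`COC(=O)[C:1]1=[C:4](Cl)[N:9](C)[C:8](=[O:3])[C:7]1=[O:2]>>COC(=O)[C:1](/[C:4](Cl)=[N:9]/C)=[C:7]=[O:2].[C-:8]#[O+:3]`

`COC(=O)[C:1]1=[C:4](C(F)(F)F)[N:9](C)[C:8](=[O:3])[C:7]1=O>>COC(=O)[C:1](/[C:4](C(F)(F)F)=[N:9]/C)=[C:7]=O.[C-:8]#[O+:3]`

Each of the two reactions drawn here, read from left to right, is a loss of carbon monoxide from a pyrrole-2,3-dione to an imidoylketene.

The chloro member and the trifluoromethyl member start from the same five-membered ring, made of one nitrogen and four carbon atoms. In both, the ring runs C1, C4, N9, C8, C7 and back to C1, with a double bond between C1 and C4. C1 carries a methyl ester group and N9 a methyl group. C8 bears the carbonyl oxygen O3 and C7 a carbonyl oxygen of its own, so two carbonyl groups stand side by side in the ring. Two bonds break in both reactions, N9-C8 and C8-C7, and no new bond appears between separate atoms. These two breaks release C8 and O3 from the ring as carbon monoxide, where C8-O3 is drawn as a triple bond. The other product is the open-chain imidoylketene. In it, N9-C4 rises to a double bond, C1-C4 drops to a single bond, and C7-C1 rises to a double bond, which makes C1 and C7 the carbon atoms of the ketene unit. N9 is now an imine nitrogen with its methyl group, and the methyl ester group stays on C1. The one group that differs is the substituent on C4: a chlorine atom in the chloro member, a trifluoromethyl group in the trifluoromethyl member. It sits directly on C4, an atom whose bonds to C1 and N9 both change order, and C4 is the ring neighbour of N9, one end of the breaking N9-C8 bond.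

Two barriers that lie 1.0 kcal/mol or less apart count as too close to call; all barriers here are electronic energies in the gas phase; the energies at both levels rest on the geometries optimised at B3LYP-D3(BJ)/def2-SVP; the two barriers have the same kind of zero: the reactant at its lowest located minimum. At B3LYP-D3(BJ)/def2-SVP, the chloro member has a barrier of 41.3 kcal/mol and the trifluoromethyl member one of 43.3 kcal/mol; the chloro member's is the lower by 2.0 kcal/mol. The chloro member comes to a barrier of 36.9 kcal/mol at B3LYP-D3(BJ)/def2-TZVP, the trifluoromethyl member to one of 38.6 kcal/mol: the two lie 1.7 kcal/mol apart, and the chloro member has the lower barrier. The barriers move by -4.4 kcal/mol for the chloro member and by -4.7 kcal/mol for the trifluoromethyl member between B3LYP-D3(BJ)/def2-SVP and B3LYP-D3(BJ)/def2-TZVP: the gap (the trifluoromethyl member's barrier less the chloro member's) goes from +2.0 kcal/mol to +1.7 kcal/mol and so moves by 0.3 kcal/mol. For the 202 pairs counted in this class, which 139 reactions make up, a single barrier moves by a median of 5.1 kcal/mol, the gap of a pair by a median of 0.3 kcal/mol, signs left aside; eight of ten gaps stay within 0.5 kcal/mol; among the 139 pairs with a called gap at B3LYP-D3(BJ)/def2-SVP the order is the same at B3LYP-D3(BJ)/def2-TZVP for 126, the other way round for none and too close to call for 13; this pair is among those counted. Where a further pair of the class comes in, what the gap is at B3LYP-D3(BJ)/def2-SVP serves as the estimate at B3LYP-D3(BJ)/def2-TZVP, and eight of ten stay within 0.5 kcal/mol of that; a barrier by itself moves by 5.1 kcal/mol in the median, at least twice as far as a gap (0.3 kcal/mol); what is counted is what the change of level does to a pair's gap, not the error of either level. The gap of this pair moves by 0.3 kcal/mol, which lies within the 0.5 kcal/mol that covers eight cases of ten; the order of the two holds, with the chloro member the lower at B3LYP-D3(BJ)/def2-SVP as at B3LYP-D3(BJ)/def2-TZVP.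

How often such an estimate holds was counted on some computed cases of the class; for further cases it may hold less often.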